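Before any energy is quoted, what has to happen to the bonds? In `C=C[C:8](=O)[CH2:4][CH:6](C)C` the carbonyl carbon C8 is joined to the methylene carbon C4, and C4 is joined to C6, which bears two methyl groups and H6. The products are `C[C:6](C)=[CH2:4]` and `C=C[CH:8]=O`. Reading one side against the other, C4-C8 breaks and C6-H6 breaks, while C8-H6 forms, and C6-C4 rises to a double bond. The hydrogen leaves C6 and arrives at the very carbon that lets go of C4. At the saddle point the reacting atoms C8, C4, C6 and H6 form a ring of four atoms.

What must be fixed before a barrier means anything? The convention comes first: unless something else is named, an energy here is an electronic energy at B3LYP-D3(BJ)/def2-SVP in the gas phase, and a barrier is counted from the minimum at the reactant end of the path. The saddle point and the minima on both sides of it were optimised at B3LYP-D3(BJ)/def2-SVP; every other level enters as a single point on those structures.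

Two questions are then open. How does the barrier of this step respond when the level is exchanged? And how high does it stand at each level?

The shifts are taken in turn, beginning with the level that keeps the basis set of the optimisation. For this exchange, set against B3LYP-D3(BJ)/def2-SVP, B3LYP/def2-SVP//B3LYP-D3(BJ)/def2-SVP moves the barrier, counted from the minimum at the reactant end of the path, by 0.8 kcal/mol, which counts as about the same, both in electronic energy in the gas phase. What does the next level do? Here, set against B3LYP-D3(BJ)/def2-SVP, M06-2X/def2-TZVP//B3LYP-D3(BJ)/def2-SVP raises the barrier, counted from the minimum at the reactant end of the path, by 1.3 kcal/mol, both in electronic energy in the gas phase. One level remains, and for it set against B3LYP-D3(BJ)/def2-SVP, ωB97M-V/def2-TZVP//B3LYP-D3(BJ)/def2-SVP raises the barrier, counted from the minimum at the reactant end of the path, by 1.9 kcal/mol, both in electronic energy in the gas phase.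

With the shifts known, how high is the saddle point itself? In the calculation, the barrier in electronic energy above the minimum at the reactant end of the path in the gas phase, always with the saddle point and the minima on both sides as optimised at B3LYP-D3(BJ)/def2-SVP, comes to 73.2 kcal/mol at B3LYP-D3(BJ)/def2-SVP, 73.9 kcal/mol at B3LYP/def2-SVP, 74.5 kcal/mol at M06-2X/def2-TZVP and 75.1 kcal/mol at ωB97M-V/def2-TZVP.

What does the fragmentation cost between the two ends of the path? The geometry's own level yields a 23.1 kcal/mol reaction energy in electronic energy between the minima at the two ends of the path at B3LYP-D3(BJ)/def2-SVP in the gas phase. The single point that comes next has a 23.2 kcal/mol reaction energy in electronic energy between the minima at the two ends of the path at B3LYP/def2-SVP//B3LYP-D3(BJ)/def2-SVP in the gas phase. The third level returns a 23.3 kcal/mol reaction energy in electronic energy between the minima at the two ends of the path at M06-2X/def2-TZVP//B3LYP-D3(BJ)/def2-SVP in the gas phase. The fourth level brings a 24.2 kcal/mol reaction energy in electronic energy between the minima at the two ends of the path at ωB97M-V/def2-TZVP//B3LYP-D3(BJ)/def2-SVP in the gas phase.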